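Start with what the forecaster could see: two structures, the bonds that change, the level and the medium. What it could not see was any number from the calculation. Here is the step as drawn: `O=c1o[cH:7][cH:5][cH:1][c:4]1F.CC(C)(C)[C:6]#[CH:9]>>CC(C)(C)[C:6]1=[CH:9][C@@H:7]2OC(=O)[C@@:4]1(F)[CH:1]=[CH:5]2`.

As drawn, from left to right, this step is a Diels-Alder reaction of a 2-pyrone with an alkyne. Partner A is `O=c1o[cH:7][cH:5][cH:1][c:4]1F`, which bears C1, C4, C5 and C7, and partner B is `[CH:9]#[C:6]C(C)(C)C`, which bears C6 and C9.

Now read the structures with me. C4 carries the fluorine and stands next to the carbonyl carbon of the ring. C7 carries a hydrogen and stands next to the ring oxygen. C1 and C5 lie between C4 and C7, so C4 and C7 are the two ring ends that meet the alkyne. In partner B, C6 carries the tert-butyl group and C9 is the alkyne end with its hydrogen. Two bonds form, C4-C6 and C7-C9. The triple bond C6-C9 drops to a double bond, C1-C4 and C5-C7 drop to single bonds, and C1-C5 rises to a double bond. The carbonyl group and the ring oxygen stay in place and link C4 to C7 in the product.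

What would you make of that? The forecaster reasoned that C4-C6 would join two substituted centres, so that contact should be the long one at the transition state. The forecaster mistakenly pictured C7 as nucleophilic, though that carbon is the electrophilic end of the pyrone's diene. It expected C7-C9, with its unsubstituted alkyne end, to be the shorter contact. The forecaster argued that the alkyne would be only weakly activated. It reasoned that the ring would have to give up the stabilisation of its conjugated lactone, and that this would add to the barrier. The forecaster judged that this step alone would release a limited amount of energy. It concluded that the transition state should be central.

So how high is the climb? What follows is electronic energy at B3LYP-D3(BJ)/def2-SVP in the gas phase wherever nothing else is named, with each barrier counted from the separated molecules. The step as a whole carries a -39.2 kcal/mol reaction energy in electronic energy between the separate, relaxed molecules of the two sides at B3LYP-D3(BJ)/def2-SVP in the gas phase. The climb itself comes out as a 16.1 kcal/mol barrier in electronic energy above the separated molecules at B3LYP-D3(BJ)/def2-SVP in the gas phase. The blind forecast of 24.0 kcal/mol for the barrier in electronic energy above the separated molecules at B3LYP-D3(BJ)/def2-SVP in the gas phase lies 7.9 kcal/mol over the calculated value.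

Now to the geometry of the saddle point. Take the contact at the fluorine-bearing carbon: the optimised structure has C4-C6 at 2.51 Å at the transition state. The forecast of 2.45 Å for C4-C6 is 0.06 Å shorter than the calculated value and counts as a hit. At the other end of the ring, you find C7-C9 at 2.06 Å. The forecast of 2.15 Å for C7-C9 is 0.09 Å longer than the calculated value and counts as a hit. And where do these two bonds finish? Here you have C4-C6 at 1.54 Å at the product end of the path and C7-C9 at 1.52 Å.

Which frontier pair faces the narrower gap? The gap from the HOMO of partner B to the LUMO of partner A, 5.3 eV, is smaller than the gap from the HOMO of partner A to the LUMO of partner B, 8.1 eV. Charge is the next question, and the charges are IAO charges and the bond orders are of Wiberg's kind, in the IAO basis. Partner B has given up 0.03 e of charge at the transition state, and partner A has taken up 0.03 e of charge at the transition state. At the alkyne end you have a charge of -0.26 e on C9 at the reactant end of the path, beside a charge of -0.23 e on C9 at the transition state.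

How far have the bonds come? In the saddle-point structure you read C4-C6 with a bond order of 0.23 and C7-C9 with a bond order of 0.41. In the alkyne part you find C6-C9 with a bond order of 2.44. C4-C6 has made 24% of its change in bond order, and C7-C9 has made 41% of its change in bond order. The two forming bonds have made 33% of their change in bond order on average. What does the path look like as a whole? The path runs in one stage. The blind forecast that the transition state would be central does not hold: this is an early transition state.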